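The bonds you have to make in `[CH:6]#[N+:4][NH-:2].CCO[C:5]#[CH:3]>>CCO[c:5]1[nH:2][n:4][cH:6][cH:3]1` are C6-C3 and N2-C5, and no bond breaks outright. As drawn, from left to right, this step is a 1,3-dipolar cycloaddition of a nitrile imine to an alkyne.

What is each molecule? The nitrile imine `[CH:6]#[N+:4][NH-:2]` is a chain of three heavy atoms: C6, N4 and N2. C6 bears one hydrogen and is triply bonded to N4. N4 carries the formal positive charge and is singly bonded to N2. N2 carries the formal negative charge and bears one hydrogen. The alkyne `CCO[C:5]#[CH:3]` has its triple bond between C3 and C5. C3 is the terminal carbon and bears one hydrogen. C5 bears the oxygen of an ethoxy group, the one substituent on this molecule's triple bond beyond that hydrogen.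

Which atom pairs with which? C6-C3 joins the two carbons that bear hydrogen, and N2-C5 joins the nitrogen that bears hydrogen to the carbon that bears the ethoxy group. And the multiple bonds? Draw the right-hand ring with alternating single and double bonds. C6-N4 is a triple bond on the left and drops to a double bond on the right. C3-C5 is a triple bond on the left and drops to a double bond on the right.

What is new in the product `CCO[c:5]1[cH:3][cH:6][n:4][nH:2]1`? It is a five-membered ring of N2, N4, C6, C3 and C5, with both formal charges gone. N2 bears its hydrogen, N4 bears none, C6 and C3 bear one hydrogen each, and C5 bears the ethoxy group.

In this class two molecules meet at the saddle point; level, geometries and harmonic frequencies: B3LYP-D3(BJ)/def2-SVP, gas phase; both barriers count from the separated molecules. The energy that vibrations keep at absolute zero, the zero-point energy, differs between starting point and saddle point: that difference is added. A correction of +1.0 kcal/mol leads from 7.2 kcal/mol in electronic energy to 8.2 kcal/mol with zero-point energy. Four in five of 108 counted reactions of the class show a correction from +0.5 kcal/mol to +1.1 kcal/mol, median +0.8 kcal/mol. For a further reaction of the class: its electronic barrier plus 0.8 kcal/mol, margin 0.3 kcal/mol: enough in at least four of five counted reactions. For this reaction the sum is 8.0 kcal/mol, the computed barrier 8.2 kcal/mol: a gap of 0.2 kcal/mol, inside the margin.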